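The bonds that have to be made and broken in this step are read off the labelled reaction `COC(OC)[C:1]#[N+:8][S-:7].CS[CH:9]=[CH2:3]>>COC(OC)[C:1]1=[N:8][S:7][C@@H:9](SC)[CH2:3]1`. Two bonds form, C1-C3 and S7-C9, and no bond breaks outright. The other two changes are changes of bond order. C1-N8 is drawn as a triple bond in the reactant and drops to a double bond in the product. C3-C9 is drawn as a double bond and drops to a single bond.

The partner `COC([C:1]#[N+:8][S-:7])OC` is a nitrile sulfide: a chain of three atoms, C1, N8 and S7, with a formal positive charge on N8 and a formal negative charge on S7. C1 carries the dimethoxymethyl group, whose central carbon bears two methoxy groups. The partner `[CH2:3]=[CH:9]SC` is methyl vinyl sulfide: C9 bears the methylthio group and one hydrogen, and C3 is the methylene end.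

Each end of the three-atom chain takes one carbon of the alkene. C1 bonds to the methylene end C3, and S7 bonds to C9, the carbon with the methylthio group. The five atoms C1, N8, S7, C9 and C3 then make up the five-membered ring of `COC(OC)[C:1]1=[N:8][S:7][C@@H:9](SC)[CH2:3]1`. In this product the formal charges are gone, and N8 is a neutral nitrogen with a double bond to C1 and a single bond to S7. C3 is a ring methylene between C1 and C9. C9 carries two sulfur atoms, S7 in the ring and the methylthio sulfur outside it, and it is a new stereocentre as drawn.

How high is the barrier to this ring closure, and how far does that number differ from one setting to the next?

Energies are electronic, at B3LYP-D3(BJ)/def2-SVP; the barrier is counted from the complex of the two partners; each number in a solvent rests on single points at the gas-phase geometries and is set against the gas phase; 0.5 kcal/mol or less counts as about the same. The calculation finds a barrier of 8.3 kcal/mol in the gas phase. For acetonitrile, the conductor-like model raises the barrier by 0.3 kcal/mol; SMD raises it by 0.3 kcal/mol: both count as about the same as in the gas phase. For toluene, the conductor-like model raises the barrier by 0.2 kcal/mol; SMD raises it by 0.2 kcal/mol: both count as about the same as in the gas phase. Acetonitrile and toluene leave the barrier about where the other does, 0.1 kcal/mol apart, both in the conductor-like model. By charge is meant the IAO charge. The labelled atoms are C1, N8 and S7 of the nitrile sulfide and C3 and C9 of the vinyl sulfide, and at them C1-C3 and S7-C9 form, C1-N8 drops to a double bond and C3-C9 drops to a single bond. The labelled atoms bear about as much charge, whatever its sign, at the transition state as at the reactant end of the path. In every 100 steps computed alike whose labelled atoms bear about as much charge, signs aside, at the transition state, acetonitrile in the conductor-like model lowers the barrier in 48, raises it in 17 and leaves it about the same in 35: this step belongs to the 35 with about the same barrier; in SMD acetonitrile leaves this step's barrier about the same.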